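Start with what is drawn. The two alkenes are `C[C:1](C)=[CH:10]C1OCCO1` and `C[C:1](C)=[CH:10]Br`, and each meets the same peracid, `CC(=O)OO`. Both alkenes have two methyl groups on C1 and one hydrogen on C10. The one change is the third group on C10: a 1,3-dioxolan-2-yl ring in one member, a bromine atom in the other. That group sits directly on an atom that gains a bond. The 1,3-dioxolan-2-yl member runs like this: `C[C:1](C)=[CH:10]C1OCCO1.C[C:5](=[O:8])[O:4][OH:6]>>C[C:1]1(C)[C@@H:10](C2OCCO2)[O:6]1.C[C:5]([OH:8])=[O:4]`. The bromo member is drawn the same way, with bromine on C10. O6 leaves the peracid for the alkene: C1-O6 and C10-O6 form, O6-O4 breaks, O6-H6 breaks and H6-O8 forms, giving an epoxide and acetic acid.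

The forecaster reasoned that the barrier should be set chiefly by how electron-rich the double bond is. It reasoned that a bromine directly on the alkene carbon would pull strongly through the bonds and leave a clearly deactivated alkene. The forecaster thought the acetal carbon would pull only mildly and would still give normal alkyl-type donation into the pi system. The forecaster concluded that the 1,3-dioxolan-2-yl member should have the lower barrier, and it guessed a size for the gap.

The level is ωB97M-V/def2-TZVP//B3LYP-D3(BJ)/def2-SVP in the gas phase, the energies are given in electronic energy and a barrier is counted from the separated molecules, unless something else is named. As to direction, the blind forecast that the 1,3-dioxolan-2-yl member would have the lower barrier holds: the barrier in electronic energy above the separated molecules at ωB97M-V/def2-TZVP//B3LYP-D3(BJ)/def2-SVP in the gas phase for the bromo member, 24.9 kcal/mol, is higher than that for the 1,3-dioxolan-2-yl member, 19.2 kcal/mol. In the calculation, the barrier in electronic energy above the separated molecules at ωB97M-V/def2-TZVP//B3LYP-D3(BJ)/def2-SVP in the gas phase of the 1,3-dioxolan-2-yl member lies 5.7 kcal/mol below that of the bromo member. The blind forecast of 3.0 kcal/mol for the gap by which the 1,3-dioxolan-2-yl member would lie below the other, both barriers taken in electronic energy above the separated molecules at ωB97M-V/def2-TZVP//B3LYP-D3(BJ)/def2-SVP in the gas phase, came out 2.7 kcal/mol too small.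

Now to the two transition states, one bond at a time. The changed group stands on C10. The next bond to ask about is C10-O6. Bond orders are Wiberg bond orders in the IAO basis, at B3LYP-D3(BJ)/def2-SVP. C10-O6 at the transition state of the 1,3-dioxolan-2-yl member, 2.02 Å, is shorter than that bond at the transition state of the bromo member, 2.16 Å, and the share of its change in bond order that C10-O6 has made at the transition state of the 1,3-dioxolan-2-yl member, 35%, is larger than that at the transition state of the bromo member, 29%.

The peracid side of the step comes next: O6 has to part from O4 and from H6, and H6 has to reach O8. The two members are about the same in the O6-H6 distance, the share of its change in bond order that H6-O8 has made and the share of its change in bond order that O6-O4 has made, all at the transition state. The share of its change in bond order that O6-H6 has made at the transition state of the 1,3-dioxolan-2-yl member, 1%, is smaller than that at the transition state of the bromo member, 12%. At the receiving end on O8, H6-O8 at the transition state of the bromo member, 1.60 Å, is shorter than that bond at the transition state of the 1,3-dioxolan-2-yl member, 1.72 Å.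

Take the bromo member alone: at the transition state of the bromo member, O6-O4 is further along than C10-O6, and at the transition state of the bromo member, H6-O8 is less advanced than O6-O4. Turning to the 1,3-dioxolan-2-yl member, at the transition state of the 1,3-dioxolan-2-yl member, C10-O6 is further along than H6-O8, and at the transition state of the 1,3-dioxolan-2-yl member, O6-O4 is further along than H6-O8. Where on the path do the two sit? The transition state is early in both members. Both reactions end in an epoxide and acetic acid, and for the overall step the reaction energy in electronic energy between the separate, relaxed molecules of the two sides at ωB97M-V/def2-TZVP//B3LYP-D3(BJ)/def2-SVP in the gas phase for the bromo member, -52.2 kcal/mol, and that for the 1,3-dioxolan-2-yl member, -53.2 kcal/mol, are about the same.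

The next bond to ask about is C1-O6, at the end of the alkene that carries the two methyl groups in both members. The share of its change in bond order that C1-O6 has made at the transition state of the 1,3-dioxolan-2-yl member, 24%, is smaller than that at the transition state of the bromo member, 39%. C1-O6 at the transition state of the 1,3-dioxolan-2-yl member, 2.24 Å, is longer than that bond at the transition state of the bromo member, 1.97 Å. Set against C10-O6 within each member, C1-O6 at the transition state of the bromo member, 1.97 Å, is shorter than C10-O6, 2.16 Å, while C1-O6 at the transition state of the 1,3-dioxolan-2-yl member, 2.24 Å, is longer than C10-O6, 2.02 Å.

Does the C1-O6 distance at the transition state go along with the barrier in this pair?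

In this pair the lower barrier in electronic energy above the separated molecules at ωB97M-V/def2-TZVP//B3LYP-D3(BJ)/def2-SVP in the gas phase goes with the longer C1-O6 distance at the transition state.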